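The question: for the step `F[C:3]([CH2:4][C@@H:6](c1ccccc1)[CH:1]=[CH2:2])=[CH2:8]>>F[C:3](=[CH2:4])[CH2:8][CH2:2]/[CH:1]=[CH:6]/c1ccccc1`, which bonds change, how high is the barrier, and where on the path does the transition state lie?

A phenyl group sits on C6, one end of the bond that breaks, and C6 also carries the alkene unit of C1 and C2. A fluorine sits on C3, which is bonded to C4 and joined to C8 by a double bond. As drawn, one bond forms and one breaks: C2-C8 forms, joining the two alkene ends, and C6-C4 breaks. C1-C6 rises to a double bond and C4-C3 rises to a double bond, while C2-C1 drops to a single bond and C3-C8 drops to a single bond. In the product `[CH2:4]=[C:3](F)[CH2:8][CH2:2]/[CH:1]=[CH:6]/c1ccccc1` the phenyl group stands on a double bond and the fluorine stays on C3.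

As drawn, from left to right, this step is a Cope rearrangement.

The forecaster reasoned that C6 would take on radical-like character at the transition state. It reasoned that the phenyl group would delocalize this character and encourage the breaking of C6-C4. C6-C4 should therefore change before C2-C8. The forecaster judged that a shift making one bond and breaking one bond would have a central transition state. It expected a single saddle point with no intermediate and a path in one stage. The barrier was expected to lie below that of the parent rearrangement, since a terminal aromatic ring should lower it.

Unless something else is named, an energy here is an electronic energy at B3LYP-D3(BJ)/def2-SVP in the gas phase and a barrier is counted from the minimum at the reactant end of the path. By bond order is meant the Wiberg bond order in the IAO basis, by charge the IAO charge.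

For the atoms C2, C8, C6 and C4, 4% of the way along the stretch of the path in which the bonds change, the electronic energy at B3LYP-D3(BJ)/def2-SVP in the gas phase lies 11.0 kcal/mol above the minimum at the reactant end of the path; C2-C8 measures 2.62 Å (bond order 0.05), C6-C4 measures 1.62 Å (0.90). At the saddle point the six atoms of the ring in which the bonds form and break, C1, C2, C8, C3, C4 and C6, lie roughly as in the chair form of cyclohexane.

Where does the transition state lie? The transition state is reached at 49% of the stretch of the path in which the bonds change. The blind forecast that the transition state would be central holds: at the transition state the two forming and breaking bonds stand, on average, at 47% of their change in bond order; under 40% counts as early and over 60% as late, so it is central; the per cent of the stretch measures something else, the place on the way.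

Do the two bonds change together or one after the other? C6-C4 reaches half of its change at 47% of the stretch of the path in which the bonds change; C2-C8 reaches half of its change at 55% of that stretch. As to the sequence, the blind forecast that C6-C4 would change before C2-C8 along the path has the numbers leaning its way: they put C6-C4 ahead, though not by enough on every measure for a firm call.

How high is the barrier? The calculation puts the climb at a barrier of 35.7 kcal/mol at ωB97M-V/def2-TZVP//B3LYP-D3(BJ)/def2-SVP in the gas phase, in electronic energy, above the minimum at the reactant end of the path. Beside it stands a barrier of 28.7 kcal/mol at B3LYP-D3(BJ)/def2-SVP in the gas phase, in electronic energy, above the minimum at the reactant end of the path. The blind forecast of 29.0 kcal/mol for the barrier in electronic energy above the minimum at the reactant end of the path at B3LYP-D3(BJ)/def2-SVP in the gas phase was 0.3 kcal/mol too high, which counts as a hit. On the course of the path, the blind forecast that the path would run in one stage holds: along the path the bonds change in one stage.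

Next, for the bonds C2-C8 and C6-C4, 74% of the way along the stretch of the path in which the bonds change, the electronic energy at B3LYP-D3(BJ)/def2-SVP in the gas phase lies 20.0 kcal/mol above the minimum at the reactant end of the path; C2-C8 measures 1.88 Å (bond order 0.75), C6-C4 measures 2.34 Å (0.16).

From the point at 74% of that stretch the energy has 26.0 kcal/mol yet to fall to the minimum at the product end of the path. The step closes with a reaction energy of -6.0 kcal/mol at B3LYP-D3(BJ)/def2-SVP in the gas phase, in electronic energy, between the minima at the two ends of the path.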